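Which atoms make up the ring in which the bonds change, and what has to be known before any barrier for it can be trusted? The reaction as drawn is `C1CC1[N+:3](=[CH2:1])[O-:7].C[C:9](C)=[CH:5]C(F)(F)F>>C[C:9]1(C)[O:7][N:3](C2CC2)[CH2:1][C@H:5]1C(F)(F)F`. C1, N3 and O7 belong to `[CH2:1]=[N+:3]([O-:7])C1CC1`; C5 and C9 belong to `C[C:9](C)=[CH:5]C(F)(F)F`, which carries the trifluoromethyl group on C5 and two methyl groups on C9. These reacting atoms form a ring of five atoms at the saddle point, and the transition state is endo. As drawn, from left to right, this step is a 1,3-dipolar cycloaddition of a nitrone to an alkene. C1-C5 and O7-C9 are the new bonds, and C1-N3 and C5-C9 each drop to a single bond.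

Where was the saddle point found? It and the minima on both sides were optimised at B3LYP-D3(BJ)/def2-SVP, in the gas phase, and every other level is a single point on those geometries. Two questions stay open: how high is the barrier at the level of the geometries, and what does each other level give for it?

A number needs a convention: unless something else is named, barriers are counted from the separated molecules and given in electronic energy, in the gas phase, at B3LYP-D3(BJ)/def2-SVP. The calculation finds a 3.9 kcal/mol barrier above the separated molecules, in electronic energy at B3LYP-D3(BJ)/def2-SVP in the gas phase. For the whole step it has a reaction energy that comes to -33.1 kcal/mol between the separate, relaxed molecules of the two sides, in electronic energy at B3LYP-D3(BJ)/def2-SVP in the gas phase. What part of that barrier belongs to the dispersion term? At B3LYP-D3(BJ)/def2-SVP, in electronic energy, the D3(BJ) dispersion term lowers the barrier, counted from the separated molecules, by 9.5 kcal/mol. With the term removed, the same geometries show a 13.4 kcal/mol barrier above the separated molecules, in electronic energy at B3LYP/def2-SVP//B3LYP-D3(BJ)/def2-SVP in the gas phase. Over the whole step, they have a reaction energy that comes to -25.1 kcal/mol between the separate, relaxed molecules of the two sides, in electronic energy at B3LYP/def2-SVP//B3LYP-D3(BJ)/def2-SVP in the gas phase.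

Now the functional stays and the basis set changes. What comes out on the same geometries? The calculation there yields a 10.9 kcal/mol barrier above the separated molecules, in electronic energy at B3LYP-D3(BJ)/def2-TZVP//B3LYP-D3(BJ)/def2-SVP in the gas phase. With B3LYP-D3(BJ)/def2-SVP as the reference, B3LYP-D3(BJ)/def2-TZVP//B3LYP-D3(BJ)/def2-SVP gives a barrier, counted from the separated molecules, that is 7.0 kcal/mol higher, in electronic energy in the gas phase. The whole step there comes out with a reaction energy that comes to -24.9 kcal/mol between the separate, relaxed molecules of the two sides, in electronic energy at B3LYP-D3(BJ)/def2-TZVP//B3LYP-D3(BJ)/def2-SVP in the gas phase.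

Each of the two remaining levels differs from the reference in both functional and basis set, and a sceptic asks each for the same numbers. The first of them brings a 9.1 kcal/mol barrier above the separated molecules, in electronic energy at PBE0-D3(BJ)/def2-TZVP//B3LYP-D3(BJ)/def2-SVP in the gas phase. With B3LYP-D3(BJ)/def2-SVP as the reference, PBE0-D3(BJ)/def2-TZVP//B3LYP-D3(BJ)/def2-SVP gives a barrier, counted from the separated molecules, that is 5.2 kcal/mol higher, in electronic energy in the gas phase. For the whole step it has a reaction energy that comes to -33.7 kcal/mol between the separate, relaxed molecules of the two sides, in electronic energy at PBE0-D3(BJ)/def2-TZVP//B3LYP-D3(BJ)/def2-SVP in the gas phase. On the same geometries, the remaining level brings an 8.4 kcal/mol barrier above the separated molecules, in electronic energy at M06-2X/6-311+G(d,p)//B3LYP-D3(BJ)/def2-SVP in the gas phase. With B3LYP-D3(BJ)/def2-SVP as the reference, M06-2X/6-311+G(d,p)//B3LYP-D3(BJ)/def2-SVP gives a barrier, counted from the separated molecules, that is 4.5 kcal/mol higher, in electronic energy in the gas phase. Its account of the whole step is a reaction energy that comes to -37.3 kcal/mol between the separate, relaxed molecules of the two sides, in electronic energy at M06-2X/6-311+G(d,p)//B3LYP-D3(BJ)/def2-SVP in the gas phase.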